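`CC(=O)N[c:1]1o[cH:2][cH:6][cH:9]1.c1cc(C[CH:4]=[O:3])co1`

The ring of reacting atoms at the saddle point has six members, C1, C9, C6, C2, O3 and C4, in the step `CC(=O)N[c:1]1o[cH:2][cH:6][cH:9]1.c1cc(C[CH:4]=[O:3])co1>>CC(=O)N[C@@:1]12O[C@@H:2]([CH:6]=[CH:9]1)[O:3][C@@H:4]2Cc1ccoc1`. As drawn, from left to right, this step is a hetero-Diels-Alder reaction of a diene with a heterodienophile. In `CC(=O)N[c:1]1[cH:9][cH:6][cH:2]o1` the amide nitrogen stands on C1, and the ring oxygen links C1 to C2. In `[O:3]=[CH:4]Cc1ccoc1` C4 is the aldehyde carbon, O3 is its oxygen, and a methylene group joins C4 to the other ring. Reading across the drawing, C1-C4 forms and C2-O3 forms. C4-O3 drops to a single bond, C1-C9 and C6-C2 each drop to a single bond, and C9-C6 rises to a double bond. The oxygen between C1 and C2 keeps both of its bonds, so it bridges those two carbons in the product. The transition state is exo.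

The saddle point and the minima on both sides were optimised at B3LYP-D3(BJ)/def2-SVP, in gas phase; every other level here is a single point on those structures. How high is the barrier at the level of the geometries, what is the reaction energy there, and how far do these numbers differ at the other levels? What follows is electronic energy at B3LYP-D3(BJ)/def2-SVP in the gas phase, with each barrier counted from the separated molecules, wherever nothing else is named. The calculation gives a barrier that comes to 22.0 kcal/mol above the separated molecules, in electronic energy at B3LYP-D3(BJ)/def2-SVP in the gas phase. The step as a whole carries a 3.3 kcal/mol reaction energy between the separate, relaxed molecules of the two sides, in electronic energy at B3LYP-D3(BJ)/def2-SVP in the gas phase.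

Next in line is B3LYP/def2-SVP, which assigns the step a barrier that comes to 32.4 kcal/mol above the separated molecules, in electronic energy at B3LYP/def2-SVP//B3LYP-D3(BJ)/def2-SVP in the gas phase. The same single points yield a 15.1 kcal/mol reaction energy between the separate, relaxed molecules of the two sides, in electronic energy at B3LYP/def2-SVP//B3LYP-D3(BJ)/def2-SVP in the gas phase. Set against B3LYP-D3(BJ)/def2-SVP, B3LYP/def2-SVP//B3LYP-D3(BJ)/def2-SVP raises the barrier, counted from the separated molecules, by 10.4 kcal/mol; both barriers are in electronic energy in the gas phase.

The remaining single points assign the step a barrier that comes to 30.7 kcal/mol above the separated molecules, in electronic energy at B3LYP/6-31G(d)//B3LYP-D3(BJ)/def2-SVP in the gas phase. For the two sides of the step they yield a 12.5 kcal/mol reaction energy between the separate, relaxed molecules of the two sides, in electronic energy at B3LYP/6-31G(d)//B3LYP-D3(BJ)/def2-SVP in the gas phase. Set against B3LYP-D3(BJ)/def2-SVP, B3LYP/6-31G(d)//B3LYP-D3(BJ)/def2-SVP raises the barrier, counted from the separated molecules, by 8.7 kcal/mol; both barriers are in electronic energy in the gas phase. Outside that comparison, ωB97M-V/def2-TZVP, which benchmarks usually find more accurate, gives this step a barrier of 24.0 kcal/mol and a reaction energy of -2.2 kcal/mol on the same geometries. Whether the step is uphill or downhill therefore depends on the level.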